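Which bonds have to be made and which broken in `CC(C)O[C:7]1=[C:9](Cl)[C@H:4]2CC[C@@H:2]1[C:1]2=[O:6]>>CC(C)O[C:7]1=[CH:2]CC[CH:4]=[C:9]1Cl.[C-:1]#[O+:6]`? Read by the labels, C4-C1 breaks and C2-C1 breaks, and no pair of atoms is joined on the right that stood apart on the left. What has to be made is bond order between atoms that are already bonded: C4-C9 rises to a double bond, C7-C2 rises to a double bond, and C1-O6 rises to a triple bond, while C9-C7 drops to a single bond.

The step drawn here, read from left to right, is a cheletropic loss of carbon monoxide from a cyclic ketone to a diene.

What exactly does the drawing give us to work with? The reactant holds a six-membered carbon ring, and a carbonyl carbon spans that ring as a one-atom bridge. The bridge atom is C1, it carries O6, and it is bonded to C2 and C4. Between C7 and C9 lies the double bond of the reactant. The isopropoxy group stands on C7 and the chlorine on C9, on both sides of the reaction. The two methylene carbons take no part in the drawn changes. On the right stand two species: the diene `CC(C)OC1=CCCC=C1Cl` and carbon monoxide, `[C-]#[O+]`.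

The two breaking bonds need a closer look. Both run from C1 to a ring carbon bearing one hydrogen, yet their neighbours differ: C2 is bonded to C7, which bears the isopropoxy group, and C4 is bonded to C9, which bears the chlorine. The drawing alone leaves open what happens to this pair.

Three things have to be known, then. How high is the barrier? Where on the path does the transition state lie? And do C4-C1 and C2-C1 change together, or one after the other?

Any answer needs energies and bond orders, and these need a definition. The level is B3LYP-D3(BJ)/def2-SVP in the gas phase and the energies are given in electronic energy, unless something else is named; a barrier is counted from the minimum at the reactant end of the path. By bond order is meant the Wiberg bond order in the IAO basis, by charge the IAO charge.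

Begin with what can be looked at directly: the two bonds from C1 to the ring, with the energy beside them. 4% into the stretch of the path in which the bonds change, the electronic energy at B3LYP-D3(BJ)/def2-SVP in the gas phase stands at 11.3 kcal/mol above the minimum at the reactant end of the path; C4-C1 is 1.65 Å long (bond order 0.85), C2-C1 is 1.64 Å long (0.84).

One point on the path cannot give the height of the pass, and for that the saddle point itself is needed. The saddle point comes with a 34.0 kcal/mol barrier in electronic energy above the minimum at the reactant end of the path at B3LYP-D3(BJ)/def2-SVP in the gas phase. Beside it stands a 37.9 kcal/mol barrier in electronic energy above the minimum at the reactant end of the path at ωB97M-V/def2-TZVP//B3LYP-D3(BJ)/def2-SVP in the gas phase.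

A height says nothing about the place, so the second question remains. The transition state lies at 46% of the stretch of the path in which the bonds change, and judged by how far the bond changes have come, the transition state is central.

What of the pair at C1? Where does each of the two bonds reach its midpoint? C4-C1 is half changed at 42% of the stretch of the path in which the bonds change, and C2-C1 is half changed at 43% of that stretch. Two marks on the path are still only two marks, and the third question asks for the relation between the bonds over the whole stretch. Along the path C4-C1 and C2-C1 change together, and at the transition state, C4-C1 and C2-C1 are about equally far along. Does the path come in parts? Along the path the bonds change in one stage.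

Now look again at the distances from C1 to C4 and C2, on the other side of the saddle point. 74% into the stretch of the path in which the bonds change, the electronic energy at B3LYP-D3(BJ)/def2-SVP in the gas phase stands at 25.6 kcal/mol above the minimum at the reactant end of the path; C4-C1 is 2.41 Å long (bond order 0.12), C2-C1 is 2.37 Å long (0.15).

The point at 74% of that stretch is not the path's end: its energy stands 19.9 kcal/mol above the minimum at the product end of the path. The calculation gives a reaction energy in electronic energy between the minima at the two ends of the path at B3LYP-D3(BJ)/def2-SVP in the gas phase that comes to 5.7 kcal/mol.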